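Bonds to make and double bonds to give up, by label, in `C1CC1[N+:1](=[CH2:6])[O-:7].C/[CH:9]=[CH:3]/C=O>>C[C@H:9]1[CH2:6][N:1](C2CC2)[O:7][C@@H:3]1C=O`: C6-C9 and O7-C3 form, while C6-N1 and C9-C3 each drop to a single bond. As drawn, from left to right, this step is a 1,3-dipolar cycloaddition of a nitrone to an alkene.

Take the nitrone. C6 is a methylene end, double-bonded to N1. N1 carries the formal positive charge, and O7, singly bonded to N1, carries the formal negative charge. N1 also bears a cyclopropyl group, a three-membered ring that stays intact from left to right. The atoms of this molecule that gain a new bond are C6 and O7, the two ends of the chain C6, N1, O7.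

The other molecule is an aldehyde with a trans carbon-carbon double bond between C9 and C3. C9 bears a methyl group and one hydrogen. C3 bears the formyl group and one hydrogen. The formyl group keeps its carbon-oxygen double bond. Pairing by label: C6 goes to C9, the methyl-bearing carbon, and O7 goes to C3, the formyl-bearing carbon.

In the calculation the transition state is exo, with the formyl group s-cis to the C9-C3 double bond, and at that saddle point the reacting atoms form a ring of five atoms.

The product has a new five-membered ring made of C6, N1, O7, C3 and C9. N1 and O7 are neutral there, and N1 still bears the cyclopropyl group. C6 is a ring methylene, C9 bears the methyl group and C3 bears the formyl group, and C9 and C3 are both drawn as stereocentres.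

Gas phase, electronic energies, barriers from the separated molecules; the geometries come from B3LYP-D3(BJ)/def2-SVP. The barrier of this step: 11.5 kcal/mol at M06-2X/def2-TZVP; 11.0 kcal/mol at ωB97M-V/def2-TZVP; the move, -0.5 kcal/mol. In its class, 299 steps computed alike, the same change comes to -0.7 kcal/mol in the median and to between -1.3 kcal/mol and -0.2 kcal/mol in eight of ten: this step lies inside that span. Add the class's median to a barrier at M06-2X/def2-TZVP: in eight of ten or more of these steps the sum lay within 0.6 kcal/mol of the barrier at ωB97M-V/def2-TZVP; on a next step of the class allow for as much. This step's own sum, 10.8 kcal/mol, misses its barrier at ωB97M-V/def2-TZVP by 0.2 kcal/mol: within the allowance.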